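The forecaster had before it the drawn structures, the bonds that change, and the question put to it; it had no energy, no distance and no bond order. The reactant is `c1ccnnc1`, a six-membered ring with two adjacent nitrogen atoms, and the product is `C1=C[C@H]2C=[N+]2[N-]1`, written with labels as `C1=C[C@@H:3]2[N+:5](=[CH:2]2)[N-]1`. In the reactant C3 and N5 are both joined to C2 and have no bond to each other. In the product the C3-N5 bond forms, so a three-membered ring of C3, C2 and N5 stands fused to a five-membered ring. As drawn, N5 carries a formal positive charge and the neighbouring nitrogen a formal negative one.

The forecaster reasoned that closing this bond would give up the stabilisation of the cyclic conjugated ring. It reasoned that a very small ring holding a double bond would be costly to build, and that charges set apart on adjacent atoms would find no outside group to spread them. The forecaster argued that the atoms involved carry only hydrogens, so that no substituent could help. The product was therefore expected to lie high above the reactant, and the transition state was expected to look like that product. The forecaster pictured C3 and N5 as already drawn close together at the saddle point. The barrier was expected to reflect the loss of the ring's stabilisation plus the cost of the small ring.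

The geometry comes before the energies. The optimised saddle point has a C3-N5 distance of 1.74 Å at the transition state, to be set beside a C3-N5 distance of 1.47 Å at the product end of the path. On this distance, the blind forecast of 1.85 Å for C3-N5 at the transition state is 0.11 Å longer than the calculated value and counts as a hit.

How far the bonding has come needs a convention: the bond orders are of Wiberg's kind, in the IAO basis and the charges are IAO charges, at B3LYP-D3(BJ)/def2-SVP. The analysis finds C3-N5 with a bond order of 0.61 at the transition state and C3-C2 with a bond order of 0.96. In terms of progress, C3-N5 has made 69% of its change in bond order. The charges give N5 as N5 with a charge of -0.15 e at the reactant end of the path and N5 with a charge of 0.03 e at the transition state. For the carbon partner the values are C3 with a charge of -0.14 e at the reactant end of the path and C3 with a charge of -0.08 e at the transition state. As a description of the path, the path runs in one stage. Regarding the place of the saddle point along it, the blind forecast that the transition state would be late holds: the saddle point is late.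

The energies remain, and for them a convention applies: unless something else is named, an energy here is an electronic energy at ωB97M-V/def2-TZVP on geometries from B3LYP-D3(BJ)/def2-SVP in the gas phase, and a barrier is counted from the minimum at the reactant end of the path. The two ends of the path are separated by a reaction energy in electronic energy between the minima at the two ends of the path at ωB97M-V/def2-TZVP//B3LYP-D3(BJ)/def2-SVP in the gas phase that comes to 88.2 kcal/mol. Two other functionals were applied to the same geometries. One yields a barrier in electronic energy above the minimum at the reactant end of the path at B3LYP-D3(BJ)/def2-SVP in the gas phase that comes to 93.3 kcal/mol. Another yields a barrier in electronic energy above the minimum at the reactant end of the path at M06-2X/def2-TZVP//B3LYP-D3(BJ)/def2-SVP in the gas phase that comes to 94.9 kcal/mol. The reference functional returns a barrier in electronic energy above the minimum at the reactant end of the path at ωB97M-V/def2-TZVP//B3LYP-D3(BJ)/def2-SVP in the gas phase that comes to 95.3 kcal/mol. The blind forecast of 85.0 kcal/mol for the barrier in electronic energy above the minimum at the reactant end of the path at ωB97M-V/def2-TZVP//B3LYP-D3(BJ)/def2-SVP in the gas phase lies 10.3 kcal/mol under the calculated value.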